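`N#Cc1ccc([N:3]=[N+:5]=[N-:7])cc1.C[C:4]([N+](=O)[O-])=[CH2:9]`

Look at what has to happen, class. N3-C4 forms and N7-C9 forms, and those are the two new bonds. No bond breaks outright. C4-C9 drops to a single bond, and N3-N5 drops to a single bond.

Now the partners. In `N#Cc1ccc([N:3]=[N+:5]=[N-:7])cc1`, N3 carries the ring with the cyano group, and N7 is the terminal nitrogen. In `C[C:4]([N+](=O)[O-])=[CH2:9]`, C4 carries the methyl and the nitro group, and C9 is a methylene end. The product is `C[C@:4]1([N+](=O)[O-])[N:3](c2ccc(C#N)cc2)[N:5]=[N:7][CH2:9]1`, with N3 bonded to C4 and N7 bonded to C9. As drawn, from left to right, this step is a 1,3-dipolar cycloaddition of an azide to an alkene. At the saddle point, N3, N5, N7, C9 and C4 form a ring of five atoms.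

The saddle point and the minima on both sides were optimised at B3LYP-D3(BJ)/def2-SVP, and every other level you meet today is a single point on those geometries. So what are your questions? How high is this barrier, and how far does the number differ from level to level?

One convention before any energy: what follows is electronic energy at B3LYP-D3(BJ)/def2-SVP in the gas phase wherever nothing else is named, with each barrier counted from the separated molecules.

Start with the differences. What does a new basis set alone do here? Going from B3LYP-D3(BJ)/def2-SVP to B3LYP-D3(BJ)/def2-TZVP//B3LYP-D3(BJ)/def2-SVP, in electronic energy in the gas phase, raises the barrier, counted from the separated molecules, by 4.7 kcal/mol. Now take a new functional and a new basis set at once: going from B3LYP-D3(BJ)/def2-SVP to M06-2X/6-31G(d)//B3LYP-D3(BJ)/def2-SVP, in electronic energy in the gas phase, raises the barrier, counted from the separated molecules, by 3.5 kcal/mol. Two levels remain, each with its own functional and basis set. For the first of them, going from B3LYP-D3(BJ)/def2-SVP to ωB97X-D/6-311+G(d,p)//B3LYP-D3(BJ)/def2-SVP, in electronic energy in the gas phase, raises the barrier, counted from the separated molecules, by 5.4 kcal/mol. For the second, going from B3LYP-D3(BJ)/def2-SVP to ωB97M-V/def2-TZVP//B3LYP-D3(BJ)/def2-SVP, in electronic energy in the gas phase, raises the barrier, counted from the separated molecules, by 6.9 kcal/mol.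

And the barriers themselves? Your starting point is a barrier of 11.2 kcal/mol in electronic energy above the separated molecules at B3LYP-D3(BJ)/def2-SVP in the gas phase. Beside it you write a barrier of 15.9 kcal/mol in electronic energy above the separated molecules at B3LYP-D3(BJ)/def2-TZVP//B3LYP-D3(BJ)/def2-SVP in the gas phase. Next in the same order stands a barrier of 14.7 kcal/mol in electronic energy above the separated molecules at M06-2X/6-31G(d)//B3LYP-D3(BJ)/def2-SVP in the gas phase. Then you have a barrier of 16.6 kcal/mol in electronic energy above the separated molecules at ωB97X-D/6-311+G(d,p)//B3LYP-D3(BJ)/def2-SVP in the gas phase. The list closes with a barrier of 18.1 kcal/mol in electronic energy above the separated molecules at ωB97M-V/def2-TZVP//B3LYP-D3(BJ)/def2-SVP in the gas phase.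

What about the whole step, from the two reactants to the product? The geometry's own level gives a reaction energy in electronic energy between the separate, relaxed molecules of the two sides at B3LYP-D3(BJ)/def2-SVP in the gas phase that comes to -26.8 kcal/mol. Beside it you write a reaction energy in electronic energy between the separate, relaxed molecules of the two sides at B3LYP-D3(BJ)/def2-TZVP//B3LYP-D3(BJ)/def2-SVP in the gas phase that comes to -19.6 kcal/mol. Next stands a reaction energy in electronic energy between the separate, relaxed molecules of the two sides at M06-2X/6-31G(d)//B3LYP-D3(BJ)/def2-SVP in the gas phase that comes to -33.2 kcal/mol. Then you have a reaction energy in electronic energy between the separate, relaxed molecules of the two sides at ωB97X-D/6-311+G(d,p)//B3LYP-D3(BJ)/def2-SVP in the gas phase that comes to -30.3 kcal/mol. The list closes with a reaction energy in electronic energy between the separate, relaxed molecules of the two sides at ωB97M-V/def2-TZVP//B3LYP-D3(BJ)/def2-SVP in the gas phase that comes to -29.8 kcal/mol.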